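Student: What would somebody guess for this transfer from the drawings alone, and how high and how far along does the saddle point really stand?

The forecaster could see the drawn structures, the list of bonds that change, and what was being asked. It could see no number of the calculation. Let us begin where it began. The reactants are `[H]/[N:5]=[CH:4]/OC` and `C[CH2:8][CH2:1][NH2:2]`. The products are `[NH2+:2]=[CH-:1]` and `CO[CH:4]([NH2:5])[CH2:8]C`. Set side by side, the drawings say that C1-H1 breaks and C1-C8 breaks, while H1-N5 forms and C8-C4 forms. C1 gives up a hydrogen and an ethyl carbon, and what remains of the amine keeps only C1 and N2 as its heavy atoms. In the product C4 carries the methoxy group, the amino nitrogen N5 and the new carbon C8. At the saddle point the reacting atoms form a ring of five atoms.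

The forecaster reasoned that leaving a divalent carbon behind would be costly, even with the neighbouring amino nitrogen lending support. It expected the breaking of an ordinary carbon-carbon single bond in a small cyclic arrangement to add further to the barrier. The forecaster thought that the methoxy group on C4 would give no help. From the energy cost of the products the forecaster inferred that the transition state should look like them. It reasoned that hydrogen moves easily and that N5 is basic, so H1 should be largely delivered to N5 there. The forecaster therefore expected C1-H1 to be strongly stretched, and it expected H1-N5 to be close to a finished bond. The carbon migration, in the forecaster's view, would make up the main motion at the saddle point.

Bond orders (Wiberg, IAO basis) and IAO charges are ours, at B3LYP-D3(BJ)/def2-SVP on the geometries of the RGD1 data set. The saddle point and the energies are that set's own: electronic energies at B3LYP-D3/TZVP in the gas phase, each side as the set optimised it, each molecule on its own. The set assigned the saddle point to this reaction with a trained classifier, and it reports no path followed from it at a DFT level.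

Take the hydrogen to begin with. The optimised saddle point has H1-N5 at 1.85 Å at the transition state, and the forecast of 1.10 Å for H1-N5 was 0.75 Å too short. On the other side of the same hydrogen the geometry shows C1-H1 at 1.11 Å. The forecast of 1.65 Å for C1-H1 was 0.54 Å too long. The bond orders speak to the same two contacts: the analysis finds an H1-N5 bond order of 0.11 and a C1-H1 bond order of 0.81.

Now the carbon that changes partners. The saddle point has C8-C4 at 2.00 Å and C1-C8 at 2.50 Å. As shares of the change in each bond, C8-C4 has made 55% of its change in bond order, and C1-C8 has made 77% of its change in bond order. For the hydrogen's two bonds, H1-N5 has made 12% of its change in bond order, and C1-H1 has made 14% of its change in bond order. Between carbon and hydrogen on the forming side, at the transition state, H1-N5 is less advanced than C8-C4. On the breaking side, at the transition state, C1-H1 is less advanced than C1-C8. On average the four forming and breaking bonds stand at 40% of their change in bond order at the transition state. On the look of the saddle point as a whole, the blind forecast that the transition state would be late does not hold: the saddle point is early.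

That leaves the energies. The calculation gives a reaction energy of 42.5 kcal/mol. For the way back it has a reverse barrier of 43.5 kcal/mol above the separate products. In the forward direction there is a barrier above the separate reactants that comes to 86.0 kcal/mol, and the blind forecast of 85.0 kcal/mol for the barrier was 1.0 kcal/mol too low, which counts as a hit.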